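Which bonds differ between the two sides of the step `[BH3-:4][NH3+:7].Cc1cccc(/[CH:1]=[N:5]/C)c1>>[BH2:4][NH2:7].Cc1cccc([CH2:1][NH:5]C)c1`, and what stands at the reacting atoms? On the left, boron B4 of `[BH3-:4][NH3+:7]` carries a formal negative charge and the hydrogen H4, while nitrogen N7 carries a formal positive charge and the hydrogen H7; B4 and N7 are bonded to each other. In the imine `C/[N:5]=[CH:1]/c1cccc(C)c1`, carbon C1 bears one hydrogen and a benzene ring with a methyl group in the meta position, and nitrogen N5 bears a methyl group. As drawn, from left to right, this step is a transfer of two hydrogens from an amine borane to an imine.

H4 is bonded to B4 on the left and to C1 on the right. H7 is bonded to N7 on the left and to N5 on the right. Two bonds form, H4-C1 and H7-N5, and two bonds break, B4-H4 and H7-N7. C1-N5 is drawn as a double bond in the imine, with the ring on C1 and the methyl group on N5 on opposite sides of it, and it drops to a single bond in the secondary amine `C[NH:5][CH2:1]c1cccc(C)c1`. In that amine, C1 is a methylene carbon carrying the former H4, and N5 carries the former H7. In `[BH2:4][NH2:7]`, the other molecule of the right side, B4 and N7 each carry two hydrogens and are drawn uncharged.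

A single level serves throughout, B3LYP-D3(BJ)/def2-SVP in the gas phase, for geometries and harmonic frequencies too; for both reaction energies the reactant side's energy is taken off the product side's: a difference between the separate, relaxed molecules of the two sides; in this class two molecules become two others; each species counts as an ideal gas at 1 atm, 298.15 K. This step's reaction energy is -23.4 kcal/mol in electronic energy and -21.6 kcal/mol in free energy: a correction of +1.8 kcal/mol. By itself the entropy term is +0.3 kcal/mol: no molecule is gained or lost, so little free motion is traded for vibration or back; the rest of the correction, +1.5 kcal/mol, is zero-point energy and thermal enthalpy. Class aside, over 2,071 computed steps in which two molecules become two others, none larger than 23 non-hydrogen atoms, the median correction is +1.9 kcal/mol, four in five from +0.1 kcal/mol to +3.7 kcal/mol; for a similar step of a class not counted here: add 1.9 kcal/mol to its electronic reaction energy; margin 1.8 kcal/mol. A step run backwards has the opposite correction, though, so that estimate holds only for steps like those counted. Counting this class alone, 127 steps give a median correction of +1.8 kcal/mol, four in five between +1.1 kcal/mol and +2.8 kcal/mol; this step's own correction lies inside that range. Knowing the class sharpens the estimate: add 1.8 kcal/mol to the electronic reaction energy of a further step to reach the one in free energy, margin 1.0 kcal/mol (how far that range reaches from its median); both margins are on the correction between the two kinds of energy, neither on the level's own error. On this step the coarser rule gives -21.5 kcal/mol against -21.6 kcal/mol computed: 0.1 kcal/mol apart, inside the coarser rule's margin of 1.8 kcal/mol. The class's rule on this step: -23.4 kcal/mol plus 1.8 kcal/mol gives -21.6 kcal/mol, which is the computed value to the tenth; of the two the class's rule lands nearer.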